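I start where the forecaster started, with the drawn step and nothing else: `Br/[CH:5]=[CH:3]/[CH:9]=[CH2:6].N#Cc1cccc([CH:2]=[O:4])c1>>N#Cc1cccc([C@@H:2]2[C@@H:5](Br)[CH:3]=[CH:9][CH2:6][O:4]2)c1`. The forecaster thought of the aldehyde carbonyl as a weak partner for a diene, so it expected a climb that a catalyst would normally have to ease.

The step drawn here, read from left to right, is a hetero-Diels-Alder reaction of a diene with a heterodienophile. Partner A is `[CH2:6]=[CH:9]/[CH:3]=[CH:5]/Br`, which bears C3, C5, C6 and C9, and partner B is `N#Cc1cccc([CH:2]=[O:4])c1`, which bears C2 and O4.

I read the labels before anything else. C5 carries the bromine. C6 is the unsubstituted methylene end of the diene chain. C2 is the carbonyl carbon and O4 is its oxygen. C2 also carries the aryl ring with the cyano group. Two bonds form: C5-C2 and C6-O4. C3-C9 rises to a double bond. C5-C3 drops to a single bond, and so does C9-C6. C2-O4 drops to a single bond as well. The new ring has six atoms: C2, C5, C3, C9, C6 and O4. I commit to that reading and go on.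

Now the barrier. The forecaster reasoned that the cyano group should help the carbonyl carbon a little. The forecaster reasoned that the bromine should make C5 the less nucleophilic end of the diene. It expected the pairing of C2 with C5 to be a mismatch. The forecaster expected that mismatch to keep the barrier up. It also expected the contact between the bromine and the aryl-bearing carbon to keep the barrier up.

Then the lengths. The forecaster expected C5-C2 to be the longer forming bond at the transition state, since it joins two substituted atoms. The forecaster reasoned that C6-O4 should be the shorter one, because it closes at an unsubstituted methylene.

Then the look of the transition state. The forecaster judged that the reaction energy and the barrier should put the saddle point near the middle of the path, a central one.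

That is the whole forecast. I turn to the calculation now, one item at a time.

The level is M06-2X/def2-TZVP//B3LYP-D3(BJ)/def2-SVP in the gas phase, the energies are given in enthalpy and a barrier is counted from the separated molecules, unless something else is named. The transition state computed for this step is the exo one; the endo one lies lower in energy. The electronic climb comes out as a barrier that comes to 20.0 kcal/mol in electronic energy above the separated molecules at B3LYP-D3(BJ)/def2-SVP in the gas phase. I want the enthalpy now. The calculation gives a barrier that comes to 26.4 kcal/mol in enthalpy above the separated molecules at M06-2X/def2-TZVP//B3LYP-D3(BJ)/def2-SVP in the gas phase. The blind forecast of 30.0 kcal/mol for the barrier in enthalpy above the separated molecules at M06-2X/def2-TZVP//B3LYP-D3(BJ)/def2-SVP in the gas phase turned out 3.6 kcal/mol too high.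

What lies at the far end of the step? I find a -22.7 kcal/mol reaction energy in enthalpy between the separate, relaxed molecules of the two sides at M06-2X/def2-TZVP//B3LYP-D3(BJ)/def2-SVP in the gas phase.

What does each partner pay to reach the saddle point? The electronic distortion energy of partner A at B3LYP-D3(BJ)/def2-SVP in the gas phase, 28.1 kcal/mol, is larger than that of partner B, 10.9 kcal/mol. Their contact there brings an electronic interaction energy of -19.1 kcal/mol between the two distorted partners at the transition state at B3LYP-D3(BJ)/def2-SVP in the gas phase.

Now the saddle point itself. It is a true one, with a single imaginary frequency of 553i cm-1.

I take the carbon-carbon bond. The optimised structure has C5-C2 measuring 2.19 Å at the transition state. The forecast of 2.15 Å for C5-C2 turned out 0.04 Å too short, which counts as a hit. Next comes C5-C2 measuring 1.54 Å at the product end of the path.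

I take the carbon-oxygen bond. The same structure holds C6-O4 measuring 1.89 Å at the transition state. The forecast of 2.05 Å for C6-O4 turned out 0.16 Å too long. Next comes C6-O4 measuring 1.41 Å at the product end of the path.

Lengths are done. I want bond orders now. Charges are IAO charges and bond orders are Wiberg bond orders in the IAO basis, at B3LYP-D3(BJ)/def2-SVP. The forming pair stands at C5-C2 with a bond order of 0.39 at the transition state and C6-O4 with a bond order of 0.45. The diene chain shows C3-C9 with a bond order of 1.45, C5-C3 with a bond order of 1.41 and C9-C6 with a bond order of 1.38. The carbonyl shows C2-O4 with a bond order of 1.40.

Charge next. Partner A has given up 0.19 e of charge at the transition state, and partner B has taken up 0.19 e of charge at the transition state. At the methylene end I set C6 with a charge of -0.27 e at the reactant end of the path beside C6 with a charge of -0.10 e at the transition state. At the carbonyl carbon I set C2 with a charge of 0.26 e at the reactant end of the path beside C2 with a charge of 0.14 e at the transition state.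

How far have the new bonds come? C5-C2 has covered 40% of the way to its product bond order. C6-O4 has covered 47% of the way to its product bond order. The two forming bonds have made 44% of their change in bond order on average. The structure has a synchronicity of 0.93 at the transition state. Along the path the bonds change in one stage.

Where on the path does the saddle point sit? The blind forecast that the transition state would be central holds: the saddle point is central.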